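`Fc1cc(F)cc([C:2]([CH:7]=[C:1]=[O:9])=[O:10])c1.FC(F)(F)[CH:8]=[O:6]>>Fc1cc(F)cc([C:2]2=[CH:7][C:1](=[O:9])[O:6][C@H:8](C(F)(F)F)[O:10]2)c1`

`Fc1cc(F)cc([C:2]([CH:7]=[C:1]=[O:9])=[O:10])c1.[CH2:8]=[O:6]>>Fc1cc(F)cc([C:2]2=[CH:7][C:1](=[O:9])[O:6][CH2:8][O:10]2)c1`

One class holds both reactions shown: taken from left to right as drawn, either one is a [4+2] cycloaddition of an alpha-oxoketene with a carbonyl compound to a 1,3-dioxin-4-one.

One group separates the two reactions: the trifluoromethyl member carries a trifluoromethyl group on C8, and the hydrogen member carries a hydrogen there, so that its C8 bears two hydrogens. The left-hand side of each reaction holds two molecules. One is the alpha-oxoketene, the same molecule in both members: its ketene unit is C7 joined to C1, with O9 on C1, and C7 is bonded to C2, which holds the carbonyl oxygen O10 and a phenyl ring with two fluorines. The other is an aldehyde with its carbonyl between C8 and O6: trifluoroacetaldehyde in the trifluoromethyl member, formaldehyde in the hydrogen member. The right-hand side of each reaction holds one molecule, with a six-membered ring of C2, C7, C1, O6, C8 and O10. In both members O10-C8 forms and C1-O6 forms. C2-C7 rises to a double bond. O10-C2 drops to a single bond, and so do C7-C1 and C8-O6. The changed group stands directly on an atom whose bonds change, on both sides: on the left on the carbonyl carbon C8, on the right on the same carbon, now the ring atom between O6 and O10.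

Which member has the lower, that is the more negative, reaction energy is said only for differences above 1.0 kcal/mol; the same structures, those optimised at B3LYP-D3(BJ)/def2-SVP, are used at both levels; a reaction energy is, for both members, the difference between the separate, relaxed molecules of the two sides, left-hand side subtracted from right-hand side; gas phase and electronic energy are common to the four reaction energies.

The trifluoromethyl member's reaction energy at M06-2X/def2-TZVP amounts to -36.1 kcal/mol, the hydrogen member's to -37.6 kcal/mol; the two differ by 1.5 kcal/mol, with the hydrogen member the lower.

The reaction energies at ωB97M-V/def2-TZVP are -33.6 kcal/mol (the trifluoromethyl member) and -34.7 kcal/mol (the hydrogen member); the difference comes to 1.1 kcal/mol, and the lower value belongs to the hydrogen member.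

The difference, the hydrogen member's reaction energy less the trifluoromethyl member's, is itself a reaction energy: that of a formal exchange, the hydrogen member's reaction run forwards and the trifluoromethyl member's run backwards.

The step from M06-2X/def2-TZVP to ωB97M-V/def2-TZVP changes the reaction energy of the trifluoromethyl member by +2.5 kcal/mol and that of the hydrogen member by +2.9 kcal/mol; with its sign, the difference is -1.5 kcal/mol before and -1.1 kcal/mol after the change, 0.4 kcal/mol apart.

From 468 reactions of this class 824 pairs were formed and counted: by size, reaction energies shift by 1.9 kcal/mol in the median and differences change by 0.3 kcal/mol; eight in ten differences change by no more than 0.5 kcal/mol; a lower member is named at M06-2X/def2-TZVP in 567 pairs; at ωB97M-V/def2-TZVP that member stays lower in 527, gives way in none, and the call is too close in 40; this pair was itself counted.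

In the case of one more pair from this class, the difference at M06-2X/def2-TZVP is kept as the estimate at ωB97M-V/def2-TZVP, with 0.5 kcal/mol either way covering eight cases out of ten; in 527 of the 567 ranked pairs the lower member stays the same; the 0.3 kcal/mol of a difference compares with 1.9 kcal/mol for a reaction energy on its own: at least double; the 0.5 kcal/mol reflects how the differences scatter, not how accurate either level is.

The rule, applied to this pair, misses by 0.4 kcal/mol, within the 0.5 kcal/mol allowed; and the hydrogen member keeps the lower reaction energy from M06-2X/def2-TZVP to ωB97M-V/def2-TZVP.

How often such an estimate holds was counted on some computed cases of the class; for further cases it may hold less often.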